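`CC(=O)[CH:8]=[N+:3]=[N-:4].C[C:2](C)=[CH2:1]`

Five atoms make up the ring in which the bonds change: C8, N3 and N4 from one molecule, C2 and C1 from the other. The whole change is `CC(=O)[CH:8]=[N+:3]=[N-:4].C[C:2](C)=[CH2:1]>>CC(=O)[C@H:8]1[N:3]=[N:4][CH2:1][C:2]1(C)C`. One molecule, `CC(=O)[CH:8]=[N+:3]=[N-:4]`, is a short open chain. A methyl group sits on a carbonyl carbon, and this acetyl group is attached to C8, which also carries one hydrogen. C8 is double-bonded to N3, and N3 is double-bonded to N4, the end of the chain. As drawn, N3 carries a positive formal charge and N4 a negative one. The other molecule, `C[C:2](C)=[CH2:1]`, has four carbons: C2 carries two methyl groups and is double-bonded to C1, a methylene end with two hydrogens.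

The two molecules join at two points in the same step. At one point the new bond C8-C2 forms, and at the other the new bond N4-C1 forms. C8-N3 drops to a single bond, and C2-C1 drops to a single bond. The acetyl group and the two methyl groups stay as they are and take no part in these bond changes.

The product, `CC(=O)[C@H:8]1[N:3]=[N:4][CH2:1][C:2]1(C)C`, is a neutral five-membered ring of three carbons and two nitrogens. The acetyl group ends up on C8, a ring carbon that keeps its one hydrogen and stands between N3 and C2. The two methyl groups end up on C2, a ring carbon with no hydrogen. C1 is now the ring's methylene, between C2 and N4. A double bond joins N3 and N4, and the formal charges of the chain are gone.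

As drawn, this reaction is a 1,3-dipolar cycloaddition of a diazo compound to an alkene; a card of that class is counted over 55 such reactions that we have computed ourselves, each with a path that joins its two ends; all of them are computed here along the path that bonds the substituted carbon of the alkene to the carbon end of the dipole, pair a diazo compound with a 1,1-disubstituted alkene, and vary in the group on the diazo carbon and in the second group on the carbon that bears a methyl group. Energies are electronic energies at ωB97M-V/def2-TZVP//B3LYP-D3(BJ)/def2-SVP in the gas phase; a barrier counts from the separated molecules. From 13.5 kcal/mol to 24.3 kcal/mol run the middle eight tenths of the card's barriers; the median of all is 18.8 kcal/mol. With each member left out in turn, the median of the others misses its barrier by 3.3 kcal/mol on the mean and comes within two kcal/mol for 47% of them. The card's estimate for this reaction, made without it, comes to 18.7 kcal/mol. The barrier from the calculation itself is 22.2 kcal/mol. Against the card's middle eight tenths this barrier lies inside the span. The estimate came out 3.5 kcal/mol too low, a miss about as large as the card's mean error of 3.3 kcal/mol. At the saddle point, for C8-C2 eight of ten of the card's reactions have 2.23 Å to 2.31 Å, the card estimates 2.27 Å, and the calculation gives 2.28 Å; for N4-C1 eight of ten of the card's reactions have 2.04 Å to 2.27 Å, the card estimates 2.13 Å, and the calculation gives 2.12 Å. As judged by how far its bonds have changed, the saddle point is early.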